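A: The forecaster saw the structures, the bonds that change, the level, the medium and what was asked; it saw no number of the calculation. As drawn: `c1c(ccc2c1c1-c3c[nH]c(C(=O)OC)c3[C@@]3(c1[nH]2)CN([C:9](=[O:4])[O:1][C:7]([CH3:2])(C)C)c1c3cc(cc1)Cl)Cl>>[nH]1c(c2[C@]3(CN(c4c3cc(Cl)cc4)[C:9]([OH:4])=[O:1])c3c(-c2c1)c1c([nH]3)ccc(Cl)c1)C(=O)OC.C[C:7](C)=[CH2:2]`. As drawn, the step is a loss of isobutene from a tert-butyl carbamate.

B: Which bonds change?

A: O4-H2 forms, while O1-C7 and C2-H2 break. C9-O4 turns into a single bond. C9-O1 becomes a double bond, and C7-C2 rises to a double bond.

B: What picture did the forecaster draw from those structures?

A: The forecaster pictured O4 reaching around to H2 on C2. The forecaster expected a strongly asynchronous, polar transition state. It reasoned that carbon-oxygen cleavage would run well in front of the proton transfer. The forecaster thought C7 would take on tertiary carbocation character. It expected growing negative charge over O1 and O4.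

B: What role did it give the nitrogen on C9?

A: The forecaster argued that donation from nitrogen into C9 would make O4 a fairly good internal base. It expected this to lower the barrier somewhat. The forecaster judged that the attached aryl ring would pull part of that lone pair away.

B: And the free energy?

A: The forecaster reasoned that frozen rotors would be partly offset by the loosening of the breaking bond. It expected the free energy barrier to be close to the enthalpy one. It expected the zero-point loss in the moving hydrogen to trim the barrier slightly.

B: What lengths did that suggest?

A: The forecaster expected O1-C7 to be stretched far beyond a normal single bond, with ion-pair-like character. It pictured the hydrogen in flight and not fully delivered to O4.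

B: Now the calculation.

A: The zero is the starting minimum, with gas-phase free energy (298 K, 1 atm, low modes treated after Grimme). The neural network potential OrbMol v2 gave structures and energies. The potential was trained to match ωB97M-V/def2-TZVPD. The electronic energies were corrected by a small network trained on like steps at the potential's target DFT level.

B: How high does the step stand?

A: The step has a barrier of 36.8 kcal/mol. The blind guess of 36.0 kcal/mol for the barrier turned out 0.8 kcal/mol too low. One initial conformer underlies the barrier.

B: And the reaction energy?

A: The two sides differ by a 9.4 kcal/mol reaction energy, from one end of the path to the other, the products staying together as one complex.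

B: Now the geometry.

A: The bond orders are Wiberg's, computed with GFN2-xTB.

B: What of the bond that gives up the hydrogen?

A: C2-H2 carries C2-H2 at 1.09 Å at the path's reactant end and a C2-H2 distance of 1.26 Å in the transition structure, with a C2-H2 bond order of 0.53.

B: The bonds that only change in order?

A: Around C9 the calculation returns a C9-O4 bond order of 1.33 and a C9-O1 bond order of 1.44. The isobutene side shows a C7-C2 bond order of 1.36.

B: What of O1-C7?

A: The bond shows an O1-C7 bond order of 0.20. Beside it stand an O1-C7 distance of 1.47 Å at the reactant end of the path and an O1-C7 distance of 2.18 Å in the transition state. The guess of 2.30 Å for O1-C7 ended up 0.12 Å too long.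

B: And the new bond to H2?

A: The optimised structures give an O4-H2 bond order of 0.29. With it come an O4-H2 distance of 0.98 Å at the product end of the path and an O4-H2 distance of 1.39 Å at the transition state. The forecast of 1.32 Å for O4-H2 was 0.07 Å too short. The thermal terms stem from the uncorrected potential.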